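The reactant `C/[C:4](=[CH:2]/[C:5](c1ccc(Br)cc1)=[O:9])[O:3][CH:1]=O` carries a methyl group on C4 and a bromophenyl ring on C5. C4 also bears O3, and O3 bears the formyl carbon C1; C5 is the ketone carbon, with O9 as its oxygen. C2 links C4 and C5. As drawn, the whole step is `C/[C:4](=[CH:2]/[C:5](c1ccc(Br)cc1)=[O:9])[O:3][CH:1]=O>>C[C:4](/[CH:2]=[C:5](/c1ccc(Br)cc1)[O:9][CH:1]=O)=[O:3]`.

As drawn, from left to right, this step is a 1,5-shift of an acyl group between the two oxygens of an enol ester of a 1,3-dicarbonyl compound.

In `C[C:4](/[CH:2]=[C:5](/c1ccc(Br)cc1)[O:9][CH:1]=O)=[O:3]`, C1 stands on O9, and C4 has become the ketone carbon, with O3 as its oxygen. The methyl group stays on C4 and the bromophenyl ring stays on C5. The bond O9-C1 forms and the bond O3-C1 breaks. Across the bridge, O9-C5 drops to a single bond, C5-C2 rises to a double bond, C2-C4 drops to a single bond and C4-O3 rises to a double bond.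

From these structures the forecaster expected the two ends to lie close in energy, and it reasoned that the transition state should sit near the middle of the path. The forecaster reasoned that C1 would be the electrophile and O9 the nucleophile, so that O9-C1 should change before O3-C1. The forecaster pictured C1 becoming partly tetrahedral while O3-C1 would stay largely intact. The forecaster reasoned that O3 should leave as soon as the new bond would be well formed, so no tetrahedral intermediate should appear and a single stage should carry the whole change. The forecaster thought that the lack of a base should push the barrier up, and it expected the small formyl group to hold the barrier down.

The calculation can now be followed along the path, from the reactant end onward. What follows is electronic energy at B3LYP-D3(BJ)/def2-SVP in the gas phase wherever nothing else is named, with each barrier counted from the minimum at the reactant end of the path. The charges are IAO charges and the bond orders are of Wiberg's kind, in the IAO basis.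

The atoms to watch are C1 and its two oxygen neighbours, O9 and O3. For this trio, 3% into the stretch of the path in which the bonds change, the electronic energy at B3LYP-D3(BJ)/def2-SVP in the gas phase stands at 1.7 kcal/mol above the minimum at the reactant end of the path; O9-C1 is 2.34 Å long (bond order 0.07), O3-C1 is 1.39 Å long (0.95). Turning to the same two bonds further on, 50% into that stretch the energy stands at 10.1 kcal/mol; O9-C1 is 1.73 Å long (bond order 0.47), O3-C1 is 1.62 Å long (0.60).

At 50% of that stretch the path is not yet at its end: the energy there lies 9.6 kcal/mol above the minimum at the product end of the path. The calculation gives a reaction energy in electronic energy between the minima at the two ends of the path at B3LYP-D3(BJ)/def2-SVP in the gas phase that comes to 0.5 kcal/mol.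

Where does the transition state lie? The transition state lies at 54% of the stretch of the path in which the bonds change. As regards its position, the blind forecast that the transition state would be central holds: judged by how far the bond changes have come, the transition state is central.

How high is that saddle point? It stands at the top of a 10.4 kcal/mol barrier in electronic energy above the minimum at the reactant end of the path at B3LYP-D3(BJ)/def2-SVP in the gas phase. Beside it stands an 11.7 kcal/mol barrier in electronic energy above the minimum at the reactant end of the path at ωB97M-V/def2-TZVP//B3LYP-D3(BJ)/def2-SVP in the gas phase. The blind forecast of 28.0 kcal/mol for the barrier in electronic energy above the minimum at the reactant end of the path at B3LYP-D3(BJ)/def2-SVP in the gas phase was 17.6 kcal/mol too high.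

Do O9-C1 and O3-C1 change together or one after the other? O9-C1 is half changed at 52% of the stretch of the path in which the bonds change, and O3-C1 is half changed at 55% of that stretch. At the transition state, O9-C1 and O3-C1 are about equally far along. On the sequence of the two bonds, the blind forecast that O9-C1 would change before O3-C1 along the path stays open: the calculation does not settle it.

The forecast that the path would run in one stage holds: the path runs in one stage.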